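`CC(C)[C:3]1=[C:10](Cl)[C:1](=[O:4])[C:6](=[O:7])[O:2]1>>CC(C)[C:3]([C:10](Cl)=[C:1]=[O:4])=[O:2].[C-:6]#[O+:7]`

`COC(=O)C[C:3]1=[C:10](Cl)[C:1](=[O:4])[C:6](=[O:7])[O:2]1>>COC(=O)C[C:3]([C:10](Cl)=[C:1]=[O:4])=[O:2].[C-:6]#[O+:7]`

The two reactions drawn here belong to one class: read from left to right, each is a loss of carbon monoxide from a furan-2,3-dione to an alpha-oxoketene.

Both starting molecules are built on the same five-membered ring, with one oxygen in it. That oxygen, O2, links C3 to C6; C3 is double-bonded to C10, which carries the chlorine; C1 carries O4, and C6 carries O7. The isopropyl member and the (methoxycarbonyl)methyl member also break the same bonds. O2-C6 and C6-C1 break, and no bond forms between atoms that were unconnected. C6 leaves the ring with O7 as carbon monoxide, and C6-O7 rises to a triple bond. What remains is an open chain: O2-C3 rises to a double bond, C10-C3 drops to a single bond, and C1-C10 rises to a double bond. C3 is now a ketone carbon, and the ketene unit runs from C10, still holding the chlorine, through C1 to O4.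

One thing differs, the group on C3. The isopropyl member has an isopropyl group there; the (methoxycarbonyl)methyl member has a methylene carrying a methyl ester. Each group sits directly on C3, an atom whose bonds to O2 and C10 both change, and next to O2, which gives up its bond to C6. The bond from C3 to the group stays intact, and the group ends up on the ketone carbon of the alpha-oxoketene, alongside the carbon monoxide.

Both members' barriers are counted from the reactant at its lowest located minimum; two barriers that lie 1.0 kcal/mol or less apart count as too close to call; one set of geometries, from B3LYP-D3(BJ)/def2-SVP, serves both levels; all barriers here are electronic energies in the gas phase.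

At B3LYP-D3(BJ)/def2-SVP the barrier is 30.7 kcal/mol for the isopropyl member and 29.3 kcal/mol for the (methoxycarbonyl)methyl member, a gap of 1.4 kcal/mol with the (methoxycarbonyl)methyl member as the lower.

The isopropyl member's barrier stands at 31.0 kcal/mol and the (methoxycarbonyl)methyl member's at 29.4 kcal/mol at ωB97M-V/def2-TZVP; the gap is 1.6 kcal/mol, and the lower barrier is the (methoxycarbonyl)methyl member's.

The change from B3LYP-D3(BJ)/def2-SVP to ωB97M-V/def2-TZVP moves the isopropyl member's barrier by +0.3 kcal/mol and the (methoxycarbonyl)methyl member's by +0.1 kcal/mol; the gap, the (methoxycarbonyl)methyl member's barrier less the isopropyl member's, goes from -1.4 kcal/mol to -1.6 kcal/mol: a move of 0.2 kcal/mol.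

With 391 pairs of 284 reactions of this class counted, by size, the median move is 0.7 kcal/mol for a barrier and 0.5 kcal/mol for a gap, and eight gaps of ten move by 1.9 kcal/mol or less; the order that is called at B3LYP-D3(BJ)/def2-SVP, in 226 pairs, stands at ωB97M-V/def2-TZVP in 198, is turned round in 2 and is too close to call in 26; the class's count takes in this pair too.

Where a further pair of the class comes in, the gap at B3LYP-D3(BJ)/def2-SVP stands for the gap at ωB97M-V/def2-TZVP, give or take 1.9 kcal/mol in eight cases of ten; against a gap's 0.5 kcal/mol, a barrier's own median move is 0.7 kcal/mol: more, but not twice as much; these numbers leave aside how near either level comes to the truth.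

This pair's own move of the gap, 0.2 kcal/mol, lies within the 1.9 kcal/mol that covers eight cases of ten; the pair's order holds: the (methoxycarbonyl)methyl member has the lower barrier at B3LYP-D3(BJ)/def2-SVP and at ωB97M-V/def2-TZVP.

How often such an estimate holds was counted on some computed cases of the class; for further cases it may hold less often.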